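`COC(=O)[C:1](C)=[N+:4]=[N-:8].CN(C)C(=O)[C:7]#[N:2]`

The ring to watch has five atoms, C1, N4, N8, N2 and C7, and all of them stand labelled in `COC(=O)[C:1](C)=[N+:4]=[N-:8].CN(C)C(=O)[C:7]#[N:2]>>COC(=O)[C@:1]1(C)[N:4]=[N:8][N:2]=[C:7]1C(=O)N(C)C`. As drawn, from left to right, this step is a 1,3-dipolar cycloaddition of a diazo compound to a cyano group.

Reading the left side of that line: C1 carries the ester group and a methyl group and is doubly bonded to N4, and N4 is doubly bonded to the terminal N8. N4 has a formal plus charge and N8 a formal minus charge. In the other molecule, C7 carries the dimethylamide group and is triple-bonded to N2. Now the right side. Two bonds are new: C1-C7 forms and N8-N2 forms. C1-N4 drops to a single bond. C7-N2 goes from triple to double as drawn. C1 ends up with four single bonds, to the ester carbon, the methyl carbon, N4 and C7, and it is drawn as a stereocentre.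

Open points for me: how high is the saddle point above the two separated molecules? How far does that height move when the energy is taken at another level on the same geometries? How far does it move in a continuum medium? And where does the step end, relative to where it starts?

Before any energy, the convention for these notes: the level is ωB97M-V/def2-TZVP//B3LYP-D3(BJ)/def2-SVP in the gas phase, the energies are given in electronic energy and a barrier is counted from the separated molecules, unless something else is named. The step has to cross a barrier that comes to 17.9 kcal/mol above the separated molecules, in electronic energy at ωB97M-V/def2-TZVP//B3LYP-D3(BJ)/def2-SVP in the gas phase. Several numbers belong to this one saddle point: on the geometries optimised at B3LYP-D3(BJ)/def2-SVP, the saddle point's and those of the minima on both sides, the barrier in electronic energy above the separated molecules in the gas phase comes to 14.2 kcal/mol at B3LYP-D3(BJ)/def2-SVP, 16.9 kcal/mol at M06-2X/6-31G(d), 16.5 kcal/mol at ωB97X-D/def2-SVP and 17.9 kcal/mol at ωB97M-V/def2-TZVP.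

Next, two shifts, each taken against the level that supplied the geometries. Going from B3LYP-D3(BJ)/def2-SVP to M06-2X/6-31G(d)//B3LYP-D3(BJ)/def2-SVP, in electronic energy in the gas phase, raises the barrier, counted from the separated molecules, by 2.7 kcal/mol. Likewise, going from B3LYP-D3(BJ)/def2-SVP to ωB97X-D/def2-SVP//B3LYP-D3(BJ)/def2-SVP, in electronic energy in the gas phase, raises the barrier, counted from the separated molecules, by 2.3 kcal/mol.

Last come the continuum media, four of them, for my own reference. For acetonitrile, the barrier, counted from the separated molecules, moves by 0.7 kcal/mol on the way from the gas phase into a conductor-like polarizable continuum model of acetonitrile, at B3LYP-D3(BJ)/def2-SVP, in electronic energy: the two values count as about the same. With the second acetonitrile model, the barrier, counted from the separated molecules, moves by 0.2 kcal/mol on the way from the gas phase into the SMD (solvation model based on density) continuum model of acetonitrile, at B3LYP-D3(BJ)/def2-SVP, in electronic energy: the two values count as about the same. Toluene next: the barrier, counted from the separated molecules, moves by 0.4 kcal/mol on the way from the gas phase into a conductor-like polarizable continuum model of toluene, at B3LYP-D3(BJ)/def2-SVP, in electronic energy: the two values count as about the same. In the second toluene model, the barrier, counted from the separated molecules, moves by 0.8 kcal/mol on the way from the gas phase into the SMD (solvation model based on density) continuum model of toluene, at B3LYP-D3(BJ)/def2-SVP, in electronic energy: the two values count as about the same.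

Now the end of the path. The step shows a 4.0 kcal/mol reaction energy between the minima at the two ends of the path, in electronic energy at B3LYP-D3(BJ)/def2-SVP in the gas phase. It also shows a -2.3 kcal/mol reaction energy between the minima at the two ends of the path, in electronic energy at ωB97M-V/def2-TZVP//B3LYP-D3(BJ)/def2-SVP in the gas phase.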